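`CC[N:8]=[N+:7]=[N-:2].C[C:3](C)=[CH:6]OC(F)(F)F`

Note to self, so this step stays findable later. The bonds to make are N8-C6 and N2-C3, and the whole change as drawn is `CC[N:8]=[N+:7]=[N-:2].C[C:3](C)=[CH:6]OC(F)(F)F>>CC[N:8]1[N:7]=[N:2][C:3](C)(C)[C@H:6]1OC(F)(F)F`. As drawn, from left to right, this step is a 1,3-dipolar cycloaddition of an azide to an alkene.

Now the structures. N8 is the azide nitrogen that carries the ethyl group, and N2 is the azide nitrogen at the open end of the chain. C3 holds the two methyl groups; C6 holds one hydrogen and the oxygen of the trifluoromethoxy group. As drawn, no bond breaks outright. N8-N7 drops to a single bond, and C6-C3 drops to a single bond. The product holds a ring of five atoms: N8, N7, N2, C3 and C6. At the saddle point the reacting atoms also form a ring of five atoms.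

That saddle point and the minima on both sides were optimised at B3LYP-D3(BJ)/def2-SVP, in the gas phase. Every other level here is a single point on those geometries. How high is the barrier at the level of the geometry? What number does each single point put on this saddle point? And what separates the two sides of the step, level by level?

What follows is electronic energy at B3LYP-D3(BJ)/def2-SVP in the gas phase, with each barrier counted from the separated molecules, wherever nothing else is named. The calculation places the step at a barrier of 14.6 kcal/mol above the separated molecules, in electronic energy at B3LYP-D3(BJ)/def2-SVP in the gas phase.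

Next, the single points, one functional after another and, within each, one basis set after another. The opening single point gives a barrier of 20.1 kcal/mol above the separated molecules, in electronic energy at B3LYP-D3(BJ)/def2-TZVP//B3LYP-D3(BJ)/def2-SVP in the gas phase. The next one brings a barrier of 20.2 kcal/mol above the separated molecules, in electronic energy at M06-2X/6-311+G(d,p)//B3LYP-D3(BJ)/def2-SVP in the gas phase. Then comes a barrier of 24.4 kcal/mol above the separated molecules, in electronic energy at M06-2X/def2-TZVP//B3LYP-D3(BJ)/def2-SVP in the gas phase. The final single point arrives at a barrier of 21.4 kcal/mol above the separated molecules, in electronic energy at ωB97M-V/def2-TZVP//B3LYP-D3(BJ)/def2-SVP in the gas phase.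

Now the reaction energies, in the same order. The optimised structures give a -33.1 kcal/mol reaction energy between the separate, relaxed molecules of the two sides, in electronic energy at B3LYP-D3(BJ)/def2-SVP in the gas phase. The opening single point gives a -25.2 kcal/mol reaction energy between the separate, relaxed molecules of the two sides, in electronic energy at B3LYP-D3(BJ)/def2-TZVP//B3LYP-D3(BJ)/def2-SVP in the gas phase. The next one brings a -37.3 kcal/mol reaction energy between the separate, relaxed molecules of the two sides, in electronic energy at M06-2X/6-311+G(d,p)//B3LYP-D3(BJ)/def2-SVP in the gas phase. Then comes a -32.3 kcal/mol reaction energy between the separate, relaxed molecules of the two sides, in electronic energy at M06-2X/def2-TZVP//B3LYP-D3(BJ)/def2-SVP in the gas phase. The final single point arrives at a -36.8 kcal/mol reaction energy between the separate, relaxed molecules of the two sides, in electronic energy at ωB97M-V/def2-TZVP//B3LYP-D3(BJ)/def2-SVP in the gas phase.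

How far does each barrier sit from the one at the level of the geometry? Same order again. Starting with the opening single point, set against B3LYP-D3(BJ)/def2-SVP, B3LYP-D3(BJ)/def2-TZVP//B3LYP-D3(BJ)/def2-SVP raises the barrier, counted from the separated molecules, by 5.5 kcal/mol; both barriers are in electronic energy in the gas phase. For the next one, set against B3LYP-D3(BJ)/def2-SVP, M06-2X/6-311+G(d,p)//B3LYP-D3(BJ)/def2-SVP raises the barrier, counted from the separated molecules, by 5.6 kcal/mol; both barriers are in electronic energy in the gas phase. Then, set against B3LYP-D3(BJ)/def2-SVP, M06-2X/def2-TZVP//B3LYP-D3(BJ)/def2-SVP raises the barrier, counted from the separated molecules, by 9.8 kcal/mol; both barriers are in electronic energy in the gas phase. And for the final single point, set against B3LYP-D3(BJ)/def2-SVP, ωB97M-V/def2-TZVP//B3LYP-D3(BJ)/def2-SVP raises the barrier, counted from the separated molecules, by 6.8 kcal/mol; both barriers are in electronic energy in the gas phase.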